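`C[Si:1](C)(C1OCCO1)[CH2:7][C:3]#[N:2]`

Let me read the drawing. Si1 bears two methyl groups and a dioxolanyl group. C7 is a methylene bonded to Si1 and to C3. C3 and N2 make up the cyano group.

Here is the step: `C[Si:1](C)(C1OCCO1)[CH2:7][C:3]#[N:2]>>C[Si:1](C)(C1OCCO1)[N:2]=[C:3]=[CH2:7]`.

On the right, Si1 sits on N2 and C7 is a terminal methylene. So Si1-N2 forms and Si1-C7 breaks. C7-C3 rises to a double bond. C3-N2 drops to a double bond.

The step drawn here, read from left to right, is a 1,3 shift of silicon from carbon to nitrogen in alpha-silyl nitriles.

What would one expect from these structures? The forecaster pictured a four-membered cyclic arrangement with silicon bridging C7 and N2. It reasoned that reaching the nitrogen lone pair would require bending the linear nitrile and stretching the silicon-carbon bond. The forecaster expected that bond to be somewhat weakened already by the neighbouring cyano group, and that should lower the cost. For the energy of the product, the forecaster thought a silicon-nitrogen bond would be a gain over a silicon-carbon bond. It reasoned that turning a nitrile into a ketenimine would cost stability. The two effects should roughly cancel, and the ketenimine should lie slightly above the nitrile.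

Now I commit to a convention. The level is ωB97M-V/def2-TZVP//B3LYP-D3(BJ)/def2-SVP in the gas phase, the energies are given in electronic energy and a barrier is counted from the reactant at its lowest located minimum, unless something else is named.

How high is the saddle point? I start from the bare electronic energy. The calculation gives a barrier that comes to 51.2 kcal/mol above the reactant at its lowest located minimum, in electronic energy at ωB97M-V/def2-TZVP//B3LYP-D3(BJ)/def2-SVP in the gas phase.

The blind forecast of 35.0 kcal/mol for the barrier in electronic energy above the reactant at its lowest located minimum at ωB97M-V/def2-TZVP//B3LYP-D3(BJ)/def2-SVP in the gas phase came out 16.2 kcal/mol too low.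

I keep the same saddle point and change the kind of energy. Zero-point energy comes in, and I have a barrier that comes to 49.9 kcal/mol above the reactant at its lowest located minimum, in electronic energy with zero-point energy at ωB97M-V/def2-TZVP//B3LYP-D3(BJ)/def2-SVP in the gas phase. Enthalpy is my next stop, with a barrier that comes to 49.5 kcal/mol above the reactant at its lowest located minimum, in enthalpy at ωB97M-V/def2-TZVP//B3LYP-D3(BJ)/def2-SVP in the gas phase. Harmonic free energy brings a barrier that comes to 51.1 kcal/mol above the reactant at its lowest located minimum, in free energy (harmonic, 1 atm) at ωB97M-V/def2-TZVP//B3LYP-D3(BJ)/def2-SVP in the gas phase. The low modes get their own treatment, and I arrive at a barrier that comes to 50.6 kcal/mol above the reactant at its lowest located minimum, in free energy (low modes after Grimme, 1 atm) at ωB97M-V/def2-TZVP//B3LYP-D3(BJ)/def2-SVP in the gas phase.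

One more choice remains. A standard state is the reference concentration at which a dissolved species has its free energy quoted. I switch it for both treatments. The harmonic route shows a barrier that comes to 51.1 kcal/mol above the reactant at its lowest located minimum, in free energy (harmonic, 1 M) at ωB97M-V/def2-TZVP//B3LYP-D3(BJ)/def2-SVP in the gas phase. The route with treated low modes shows a barrier that comes to 50.6 kcal/mol above the reactant at its lowest located minimum, in free energy (low modes after Grimme, 1 M) at ωB97M-V/def2-TZVP//B3LYP-D3(BJ)/def2-SVP in the gas phase.

Now I hold the structures still and change the method.

Keeping the structures of the saddle point and of the minima on both sides as B3LYP-D3(BJ)/def2-SVP gave them, the barrier in electronic energy above the reactant at its lowest located minimum in the gas phase is 53.9 kcal/mol at B3LYP-D3(BJ)/def2-SVP, 52.6 kcal/mol at B3LYP-D3(BJ)/6-31G(d), 51.8 kcal/mol at B3LYP-D3(BJ)/def2-TZVP, 50.0 kcal/mol at PBE0-D3(BJ)/def2-TZVP and 51.2 kcal/mol at ωB97M-V/def2-TZVP.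

I set each against the geometry's own level. In electronic energy in the gas phase, the change from B3LYP-D3(BJ)/def2-SVP to B3LYP-D3(BJ)/6-31G(d)//B3LYP-D3(BJ)/def2-SVP lowers the barrier, counted from the reactant at its lowest located minimum, by 1.3 kcal/mol. Likewise, in electronic energy in the gas phase, the change from B3LYP-D3(BJ)/def2-SVP to B3LYP-D3(BJ)/def2-TZVP//B3LYP-D3(BJ)/def2-SVP lowers the barrier, counted from the reactant at its lowest located minimum, by 2.1 kcal/mol. And in electronic energy in the gas phase, the change from B3LYP-D3(BJ)/def2-SVP to PBE0-D3(BJ)/def2-TZVP//B3LYP-D3(BJ)/def2-SVP lowers the barrier, counted from the reactant at its lowest located minimum, by 3.9 kcal/mol.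

Solvent comes last. At B3LYP-D3(BJ)/def2-SVP, in electronic energy, a conductor-like polarizable continuum model of acetonitrile in place of the gas phase raises the barrier, counted from the reactant at its lowest located minimum, by 1.7 kcal/mol. Next, at B3LYP-D3(BJ)/def2-SVP, in electronic energy, the SMD (solvation model based on density) continuum model of acetonitrile in place of the gas phase raises the barrier, counted from the reactant at its lowest located minimum, by 1.5 kcal/mol. For the other solvent, at B3LYP-D3(BJ)/def2-SVP, in electronic energy, a conductor-like polarizable continuum model of toluene in place of the gas phase moves the barrier, counted from the reactant at its lowest located minimum, by 1.0 kcal/mol: the two values count as about the same. Then, at B3LYP-D3(BJ)/def2-SVP, in electronic energy, the SMD (solvation model based on density) continuum model of toluene in place of the gas phase moves the barrier, counted from the reactant at its lowest located minimum, by 0.8 kcal/mol: the two values count as about the same.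

Where does the step lead?

The path has a reaction energy that comes to 8.2 kcal/mol between the minima at the two ends of the path, in electronic energy at B3LYP-D3(BJ)/def2-SVP in the gas phase.

I note a reaction energy that comes to 9.8 kcal/mol between the minima at the two ends of the path, in electronic energy at ωB97M-V/def2-TZVP//B3LYP-D3(BJ)/def2-SVP in the gas phase.

I write down a reaction energy that comes to 10.2 kcal/mol between the reactant and the product, each at its lowest located minimum, in electronic energy at ωB97M-V/def2-TZVP//B3LYP-D3(BJ)/def2-SVP in the gas phase.

The blind forecast of 3.0 kcal/mol for the reaction energy in electronic energy between the reactant and the product, each at its lowest located minimum at ωB97M-V/def2-TZVP//B3LYP-D3(BJ)/def2-SVP in the gas phase came out 7.2 kcal/mol too low.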